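`C/[N+:5]([CH2-:6])=[CH:7]/C#N.CO[CH:2]=[CH2:9]`

Both reactions start from the same molecule, `[CH2-:6]/[N+:5](C)=[CH:7]\C#N`. In it N5 carries a methyl group and stands between the methylene end C6 and C7, the carbon with the cyano group. The partner in each case is an alkene with a terminal C9 and a substituted C2. At the reacting atoms both reactions do the same thing: C7-C9 forms, C6-C2 forms, C9-C2 and N5-C7 each drop to a single bond, and a ring closes through N5.

What is changed? C2 bears a methoxy group in `[CH2:9]=[CH:2]OC` and a cyclopropyl group in `[CH2:9]=[CH:2]C1CC1`. The group sits directly on C2, an atom of the new bond C6-C2, and next to C9, an atom of the new bond C7-C9. The two reactions in full are `C/[N+:5]([CH2-:6])=[CH:7]/C#N.CO[CH:2]=[CH2:9]>>CO[C@H:2]1[CH2:6][N:5](C)[C@@H:7](C#N)[CH2:9]1` and `C/[N+:5]([CH2-:6])=[CH:7]/C#N.C1CC1[CH:2]=[CH2:9]>>C[N:5]1[CH2:6][C@@H:2](C2CC2)[CH2:9][C@H:7]1C#N`. What does this one change do to the barrier, and what differs at the transition state?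

How high is the barrier in each member? Unless something else is named, an energy here is an electronic energy at ωB97M-V/def2-TZVP on geometries from B3LYP-D3(BJ)/def2-SVP in the gas phase, and a barrier is counted from the separated molecules. From the cyclopropyl member to the methoxy member the barrier in electronic energy above the separated molecules at ωB97M-V/def2-TZVP//B3LYP-D3(BJ)/def2-SVP in the gas phase goes up by 5.1 kcal/mol, from 2.1 kcal/mol to 7.2 kcal/mol. For the same two members, the barrier in electronic energy above the separated molecules at B3LYP-D3(BJ)/def2-SVP in the gas phase for the methoxy member, 3.5 kcal/mol, is higher than that for the cyclopropyl member, -1.2 kcal/mol.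

How far have the new bonds come at the saddle point? By bond order is meant the Wiberg bond order in the IAO basis, by charge the IAO charge, at B3LYP-D3(BJ)/def2-SVP. In the calculation, the transition state is early in both members. Taking C7-C9 and C6-C2 as a pair, on average the two forming bonds stand at 28% of their change in bond order at the transition state of the cyclopropyl member, and on average the two forming bonds stand at 33% of their change in bond order at the transition state of the methoxy member. Beside these, the two members are about the same in the charge on C7, the charge on C6 and the synchronicity, all at the transition state.

Where does each step end? The ring product closes both paths, and the reaction energy in electronic energy between the separate, relaxed molecules of the two sides at ωB97M-V/def2-TZVP//B3LYP-D3(BJ)/def2-SVP in the gas phase for the methoxy member, -59.9 kcal/mol, is higher than that for the cyclopropyl member, -65.2 kcal/mol.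

What sits on C2, the atom that carries the group? At this carbon, the charge on C2 at the transition state of the methoxy member, 0.04 e, is more positive than that at the transition state of the cyclopropyl member, -0.15 e.

The neighbouring carbon C9 is the atom to ask about next. Here the calculation has it that the charge on C9 at the transition state of the cyclopropyl member, -0.31 e, is more positive than that at the transition state of the methoxy member, -0.36 e.

Which of these charges goes with the barrier in this pair?

In this pair the lower barrier in electronic energy above the separated molecules at ωB97M-V/def2-TZVP//B3LYP-D3(BJ)/def2-SVP in the gas phase goes with the less negative charge on C9 at the transition state.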